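A methyl group on nitrogen, a cyano group on one ylide carbon, and a methyl group and a cyano group on the two alkene carbons surround the reacting atoms in `C/[N+:5]([CH2-:9])=[CH:6]\C#N.C/[CH:2]=[CH:3]/C#N>>C[N:5]1[CH2:9][C@H:2](C)[C@@H:3](C#N)[C@H:6]1C#N`. The step drawn here, read from left to right, is a 1,3-dipolar cycloaddition of an azomethine ylide to an alkene.

The ylide, `C/[N+:5]([CH2-:9])=[CH:6]\C#N`, has a core of three atoms. N5 stands in the middle of that core and carries a methyl group and a formal positive charge. It is double-bonded to C6 on one side and single-bonded to C9 on the other. C9 is a methylene end with two hydrogens and a formal negative charge. C6 has one hydrogen and a cyano group. The alkene, `C/[CH:2]=[CH:3]/C#N`, has its double bond between C2 and C3. C2 has one hydrogen and a methyl group, and C3 has one hydrogen and a cyano group.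

Each end of the ylide core pairs with one alkene carbon. C6, the ylide carbon with the cyano group, bonds to C3, the alkene carbon with the cyano group. C9, the methylene end, bonds to C2, the alkene carbon with the methyl group. Two bonds form, C6-C3 and C9-C2, and C3-C2 and N5-C6 each drop to a single bond.

What is new in the product, `C[C@H:2]1[CH2:9][N:5](C)[C@H:6](C#N)[C@@H:3]1C#N`, is a five-membered ring of one nitrogen and four carbons. The formal charges are gone, N5 is a neutral ring nitrogen with its methyl group, and the structure is drawn with a defined configuration at C2, C3 and C6.

Geometries from B3LYP-D3(BJ)/def2-SVP; on them electronic energies in the gas phase, barriers from the complex of the two partners. Counted from the separated molecules this step's barrier at B3LYP/def2-SVP is 6.4 kcal/mol: the two first bind to a complex 0.8 kcal/mol below them, and it is from that complex that the climb to the saddle point starts; so the barriers here count from it. Keep basis-set superposition in mind: with a double-zeta basis, partners that sit close use each other's basis functions, so the complex and the saddle point both come out a few kcal/mol too low relative to the separated molecules. Between B3LYP/def2-SVP and B3LYP-D3(BJ)/def2-SVP this step's barrier moves by -2.6 kcal/mol: from 7.2 kcal/mol to 4.6 kcal/mol. Its class, 308 steps computed alike, has a median of -2.1 kcal/mol for that change, with eight of ten from -3.2 kcal/mol to -1.3 kcal/mol: this step lies inside that span. Add the class's median to a barrier at B3LYP/def2-SVP: in eight of ten or more of these steps the sum lay within 1.1 kcal/mol of the barrier at B3LYP-D3(BJ)/def2-SVP; on a next step of the class allow for as much. On this step itself 7.2 kcal/mol with the median added gives 5.1 kcal/mol, 0.5 kcal/mol from the 4.6 kcal/mol at B3LYP-D3(BJ)/def2-SVP: within that allowance; taken as it is, the barrier at B3LYP/def2-SVP misses that at B3LYP-D3(BJ)/def2-SVP by 2.6 kcal/mol; this step is one of the 308 steps counted.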